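How far along its path does the saddle point of this step lie, and does the step go with its class?

Take it slowly, and begin at the reactant end of the path, before any bond has started to change. The molecule there is `c1coc(/[CH:7]=[CH:3]/[O:1][CH2:9][C:8]#[CH:4])c1`, and the other end of the path holds `c1coc([C@@H:7]([CH:4]=[C:8]=[CH2:9])[CH:3]=[O:1])c1`.

The step drawn here, read from left to right, is a propargyl Claisen-type [3,3]-sigmatropic rearrangement to an allene.

Stay with the reactant for a moment and walk along its chain. A furan ring, five atoms with one oxygen among them, carries a side chain at the ring carbon next to that oxygen. The chain starts at C7, which bears the furan ring and one hydrogen and is double-bonded to C3. C3 bears one hydrogen and is single-bonded to O1. O1 is joined to C9, a methylene carbon. C9 is joined to C8, and C8 is triple-bonded to C4. C8 carries no hydrogen, and C4, the end of the chain, carries one: this is a terminal alkyne.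

Now read across to the product and see what has changed. C4 is joined to C7, and C7-C4 is the new bond. O1-C9 breaks, and that cuts the chain at the oxygen. Two things happen to the atoms in between. On the oxygen side, C3-O1 rises to a double bond and C7-C3 drops to a single bond. C3 with its hydrogen is then an aldehyde group. On the other side, C9-C8 rises to a double bond and C8-C4 drops from a triple to a double bond. C4, C8 and C9 are then an allene, with C9 as its methylene end.

Look at C7 once more. In the product it holds four different groups: its hydrogen, the furan ring, the aldehyde group and the allene through C4. It is drawn as a stereocentre with one configuration. The furan ring has the same atoms and bonds on both sides of the arrow.

At the saddle point the reacting atoms form a ring of six atoms: O1, C3, C7, C4, C8 and C9. How far have C7-C4 and O1-C9 come there?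

A bond's progress is the share made of its change in Wiberg bond order from end to end of the path; the energies, electronic, in the gas phase, at B3LYP-D3(BJ)/def2-SVP, count from the minimum at the reactant end of the path. The step has a barrier of 26.7 kcal/mol and a reaction energy of -17.4 kcal/mol. At the saddle point C7-C4 measures 2.29 Å (bond order 0.27) and O1-C9 measures 1.89 Å (bond order 0.45).

The 206 steps of its class, computed alike, have a median of 39% for how far the two forming and breaking bonds have come at the saddle point, and eight of ten lie between 35% and 40%; here it is 40% on the mean: this step lies at the upper edge of that span, within a point of its end. Of these steps the half with a reaction energy of -23.6 kcal/mol or under has its saddle points at a median of 38%, the other half at 40%: in this class the bonds have come less far at the saddle points of the more downhill steps; this step is of the less downhill half. Three classes computed alike, in the order of their median reaction energies, each with that median and with the median of how far the bonds have come at its saddle points: 105 steps of the kind a 1,3-dipolar cycloaddition of a carbonyl oxide to an alkene: -52.4 kcal/mol, 21%; this step's own class, 206 steps: -23.6 kcal/mol, 39%; 38 steps of the kind a [2,3] rearrangement of an allyl sulfinate to an allyl sulfone: +3.2 kcal/mol, 46%. On a next step of this step's class allow for 4 points to either side of the class's median: eight of ten or more of its steps lie within that; less far the more downhill that next step is. At the more reliable ωB97M-V/def2-TZVP the median reaction energy for the [2,3] rearrangement of an allyl sulfinate to an allyl sulfone would be about -11 kcal/mol in place of +3.2 kcal/mol, so over half of the steps counted for it are downhill, not uphill.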